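What can be read off the drawings alone? The two reactants are `[CH2:3]=[CH:5][C@H:4]([O:1][C:9](=[CH2:6])C)[Si](C)(C)C` and `[CH2:3]=[CH:5][C@@H:4](C)[O:1][C:9](=[CH2:6])C`. In both, O1 links C4 to C9. C9 carries a methyl group and a double bond to the methylene end C6, while C4 carries a vinyl unit, in which C5 is double-bonded to the methylene end C3. C4 also bears the one group that differs: trimethylsilyl in one member, methyl in the other.

The varied group therefore sits on an atom that loses a bond. O1-C4 breaks and C6-C3 forms, and the six reacting atoms make a boat-shaped ring at the transition state. C9-O1 rises to a double bond and C4-C5 rises to a double bond, while C6-C9 drops to a single bond and C5-C3 drops to a single bond. The varied group stays on C4 throughout.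

What might a group on that atom do? The forecaster reasoned that a carbon-silicon bond on C4 would feed electron density into the weakening carbon-oxygen bond and ease its cleavage. A methyl group should donate only weakly by comparison. The forecaster expected the boat shape to take back part of that gain. It also expected the same donation to stabilise the silyl reactant somewhat. The forecaster concluded that the trimethylsilyl member would have the lower barrier, and it guessed a figure for the gap.

Energies are given in electronic energy at ωB97M-V/def2-TZVP//B3LYP-D3(BJ)/def2-SVP in the gas phase, unless something else is named, and a barrier is counted from the reactant at its lowest located minimum. On the order of the two members, the blind forecast that the trimethylsilyl member would have the lower barrier holds: the barrier in electronic energy above the reactant at its lowest located minimum at ωB97M-V/def2-TZVP//B3LYP-D3(BJ)/def2-SVP in the gas phase for the trimethylsilyl member, 34.0 kcal/mol, is lower than that for the methyl member, 35.5 kcal/mol. The blind forecast of 2.0 kcal/mol for the gap by which the trimethylsilyl member would lie below the other, both barriers taken in electronic energy above the reactant at its lowest located minimum at ωB97M-V/def2-TZVP//B3LYP-D3(BJ)/def2-SVP in the gas phase, came out 0.5 kcal/mol too large, which counts as a hit.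

What separates the two barriers? The barrier in electronic energy above the reactant at its lowest located minimum at ωB97M-V/def2-TZVP//B3LYP-D3(BJ)/def2-SVP in the gas phase of the trimethylsilyl member lies 1.5 kcal/mol below that of the methyl member. A sceptic asks for a second reading of the same pair: the barrier in electronic energy above the reactant at its lowest located minimum at B3LYP-D3(BJ)/def2-SVP in the gas phase for the methyl member, 28.8 kcal/mol, is higher than that for the trimethylsilyl member, 27.2 kcal/mol.

An energy gap alone leaves the structures unexamined, and each saddle point has to be inspected in turn. The bond orders are of Wiberg's kind, in the IAO basis and the charges are IAO charges, at B3LYP-D3(BJ)/def2-SVP. The breaking bond stands on the atom that carries the group, and the forming bond lies at the far end of the ring. What do the two members show at these positions, and at the other reacting atoms? The two members are about the same in the O1-C4 distance, the charge on C6, the charge on O1 and the charge on C3, all at the transition state. For the forming bond, C6-C3 at the transition state of the methyl member, 2.43 Å, is shorter than that bond at the transition state of the trimethylsilyl member, 2.49 Å.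

How evenly do the two bonds change within each member? At the transition state of the methyl member, C6-C3 is less advanced than O1-C4, and at the transition state of the trimethylsilyl member, O1-C4 is further along than C6-C3. Where on the path do the saddle points stand? The transition state is central in both members.

One reacting atom remains to be examined: C4, the carrier of the group. The charge on C4 at the transition state of the trimethylsilyl member, -0.27 e, is more negative than that at the transition state of the methyl member, 0.03 e.

Where does the step end? The reaction energy in electronic energy between the separate, relaxed molecules of the two sides at ωB97M-V/def2-TZVP//B3LYP-D3(BJ)/def2-SVP in the gas phase for the methyl member, -18.9 kcal/mol, is higher than that for the trimethylsilyl member, -21.6 kcal/mol.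

Does the C6-C3 distance at the transition state go along with the barrier here?

In this pair the lower barrier in electronic energy above the reactant at its lowest located minimum at ωB97M-V/def2-TZVP//B3LYP-D3(BJ)/def2-SVP in the gas phase goes with the longer C6-C3 distance at the transition state.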